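What could the forecaster see? It had the drawn structures, the list of bonds that change, the level and the medium. It could not see any number of the calculation. The reaction as drawn is `C[N:7]([NH:2][N:9]=[O:4])[CH3:8]>>C[N-:7]/[NH+:2]=[N:9]\[O:4][CH3:8]`. On the left, C8 is a methyl carbon bonded to N7, and a chain runs from N7 through N2 and N9 to O4. On the right, the same methyl carbon is bonded to O4. C8-O4 forms and C8-N7 breaks, while the N9-O4 double bond drops to a single bond and the N2-N9 single bond rises to a double bond.

The forecaster pictured the methyl group moving from N7 to O4 as a cation-like fragment. It reasoned that the cyclic arrangement through N2 and N9 would force the entering and leaving bonds at C8 away from a straight line, and that this would push the barrier up. The forecaster judged N7 a poor leaving group and O4 a weak nucleophile. It expected the charge-separated product to lie above the neutral reactant. Such an uphill step with such a cyclic geometry should have a late transition state, with C8-O4 already short and C8-N7 considerably stretched. The forecaster inferred a figure for the barrier and a distance for each of these two bonds.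

Which distances does the structure at the top of the path have? The two ends of the path give the scale, with C8-N7 at 1.46 Å at the reactant end of the path and C8-O4 at 1.41 Å at the product end of the path. The optimised saddle point has C8-O4 at 1.99 Å at the transition state. The forecast of 1.95 Å for C8-O4 is 0.04 Å shorter than the calculated value and counts as a hit. For the bond that breaks, the same structure has C8-N7 at 2.30 Å. The forecast of 2.05 Å for C8-N7 is 0.25 Å shorter than the calculated value.

What does the passage cost? Energies need a convention, and here barriers are counted from the minimum at the reactant end of the path; unless something else is named they are given in electronic energy, in the gas phase, at ωB97M-V/def2-TZVP//B3LYP-D3(BJ)/def2-SVP. How far apart do the two ends of the path lie? The calculation puts them at a reaction energy of 26.5 kcal/mol in electronic energy between the minima at the two ends of the path at ωB97M-V/def2-TZVP//B3LYP-D3(BJ)/def2-SVP in the gas phase. And how high is the pass between them? With the saddle point and the minima on both sides kept as optimised at B3LYP-D3(BJ)/def2-SVP, the barrier in electronic energy above the minimum at the reactant end of the path in the gas phase comes to 68.2 kcal/mol at B3LYP-D3(BJ)/def2-SVP, 74.4 kcal/mol at M06-2X/def2-TZVP and 72.9 kcal/mol at ωB97M-V/def2-TZVP. The blind forecast of 52.0 kcal/mol for the barrier in electronic energy above the minimum at the reactant end of the path at ωB97M-V/def2-TZVP//B3LYP-D3(BJ)/def2-SVP in the gas phase lies 20.9 kcal/mol under the calculated value.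

A distance is one measure of a bond, and its order is another; here charges are IAO charges and bond orders are Wiberg bond orders in the IAO basis, at B3LYP-D3(BJ)/def2-SVP. The two bonds at C8 stand at a bond order of 0.47 for C8-O4 at the transition state and a bond order of 0.40 for C8-N7. In the chain from N7 to O4 the optimised structure has a bond order of 1.23 for N7-N2 and a bond order of 1.42 for N9-O4.

Where does the charge sit on the three atoms that the methyl group touches? N7 carries -0.16 e on N7 at the reactant end of the path and -0.31 e on N7 at the transition state. O4 carries -0.36 e on O4 at the reactant end of the path and -0.28 e on O4 at the transition state. The methyl carbon itself has -0.28 e on C8 at the reactant end of the path and -0.29 e on C8 at the transition state.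

Does the change come in stages, with a stop on the way? Along the path the bonds change in one stage. How much of the change has happened at the top of the path, then? C8-O4 has covered 49% of the way to its product bond order at the transition state, and C8-N7 has covered 60% of the way to its product bond order. The two forming and breaking bonds have made 54% of their change in bond order on average. The blind forecast that the transition state would be late does not hold: the transition state is central.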